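With `O=C(/C=C/c1cccc(/C=C/c2ccc3ccccc3n2)c1)c1cc(Cl)cc(-c2nn[nH]n2)[c:8]1[O-:3].Fc1ccc([CH2:4][Br:6])cc1>>O=C(/C=C/c1cccc(/C=C/c2ccc3ccccc3n2)c1)c1cc(Cl)cc(-c2nn[nH]n2)[c:8]1[O:3][CH2:4]c1ccc(F)cc1.[Br-:6]` on our board, the forecaster thought of O3 attacking C4 from the side opposite Br6. To the forecaster this anion was a weak nucleophile. The forecaster reasoned that the charge on O3 would spread into the ring and onto the ortho ketone. The forecaster assumed that the chloro substituent would drain that charge further. The tetrazole ring next to C8 was thought to drain it as well. The forecaster pictured this large conjugated system as holding the charge well. O3 would then have to give up much of that stabilisation in donating into the carbon-bromine antibonding orbital.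

Let us stay with the forecaster a moment and look at the other side of the argument. The forecaster argued that a benzylic carbon would be a good centre for this attack. The ring should stabilise the methylene unit at the transition state. Bromide should also be an excellent leaving group. The forecaster weighed these two sides against each other and guessed a single figure for the barrier. The same reasoning went on to the geometry of the transition state. C4-Br6 should be stretched there, and O3-C4 should stand at the distance of a bond that is forming. The forecaster guessed a length for each of the two.

Now we put the calculation on the board next to all this. In kind, the step is a substitution of halide by an aryloxide. The source of geometries and energies is the neural network potential OrbMol v2. Read electronic energy, gas phase, counted from the complex of the two partners, save where noted.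

How high is the climb? We come out at a 16.3 kcal/mol barrier. The blind forecast of 15.0 kcal/mol for the barrier lies 1.3 kcal/mol under the calculated value. Only one starting conformer was followed.

Now we look at the bonds themselves, one picture at a time. Wiberg bond orders and charges come from GFN2-xTB. The optimised structure carries a bond order of 0.35 for O3-C4 at the transition state and a bond order of 0.41 for C4-Br6. Alongside these stands a bond order of 1.33 for C8-O3.

What of the charge between the two molecules? The substrate has given up charge at the transition state, and the fluorobenzyl bromide has taken up charge at the transition state.

That leaves the distances, and we take the bond to bromine now. The calculation sets C4-Br6 measuring 1.98 Å at the reactant end of the path beside C4-Br6 measuring 2.56 Å at the transition state. The forecast of 2.38 Å for C4-Br6 is 0.18 Å shorter than the calculated value.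

The bond to oxygen is the other one on our board. Here the computed structures set O3-C4 measuring 1.44 Å at the product end of the path beside O3-C4 measuring 1.97 Å at the transition state. The forecast of 2.00 Å for O3-C4 is 0.03 Å longer than the calculated value. The potential was trained to reproduce ωB97M-V/def2-TZVPD.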